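The bonds to be made and broken in `COC[C:2](=[O:3])[C:4](C)(C)[B:7](OC)OC>>COC[C:2]([O:3][B:7](OC)OC)=[C:4](C)C` are B7-O3, which forms, and B7-C4, which breaks. The step drawn here, read from left to right, is a 1,3-shift of boron from carbon to oxygen in an alpha-boryl ketone. The reactant is a ketone whose carbonyl carbon C2 bears O3 by a double bond, a methoxymethyl group and C4. C4 is a quaternary carbon: its four neighbours are C2, two methyl groups and B7. B7 has three neighbours, C4 and the oxygen atoms of two methoxy groups. The chain O3, C2, C4, B7 has four members, and the atoms that are to bond stand at its two ends. As drawn, C2-O3 drops to a single bond and C4-C2 rises to a double bond. The product, `COC[C:2]([O:3][B:7](OC)OC)=[C:4](C)C`, is an enol borate in which O3 links C2 to boron, B7 bears three oxygen atoms, and C4 bears two methyl groups and the new double bond. Barriers from the reactant at its lowest located minimum, in electronic energy, in the gas phase, on geometries optimised at B3LYP-D3(BJ)/def2-SVP. At B3LYP/def2-SVP this step's barrier is 24.3 kcal/mol, at B3LYP-D3(BJ)/def2-SVP 25.2 kcal/mol: a move by +0.9 kcal/mol. In its class the 88 steps computed alike have a median move of +0.9 kcal/mol; eight of ten of those steps lie between 0.0 kcal/mol and +2.4 kcal/mol: this step lies inside that span. The class's median move, +0.9 kcal/mol, is smaller than the allowance, so it is the allowance that counts; take the barrier at B3LYP/def2-SVP of a next step computed alike and add the median of its class; the barrier at B3LYP-D3(BJ)/def2-SVP should lie within 1.5 kcal/mol of that: in the class itself that held for eight of ten or more of the steps. Two distances for this step: 0.9 kcal/mol between its barriers at B3LYP/def2-SVP and at B3LYP-D3(BJ)/def2-SVP as they stand, 0.0 kcal/mol once the median is added (25.2 kcal/mol): the latter is within the allowance. This step is one of the 88 steps counted.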